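Let us start with what is drawn: `O=C(C(F)(F)F)[C:7]#[N+:3][S-:5].C/[N:8]=[CH:4]/CC(F)(F)F>>C[N:8]1[S:5][N:3]=[C:7](C(=O)C(F)(F)F)[C@@H:4]1CC(F)(F)F`. On the left, C7 carries a carbonyl group, and that carbonyl bears a trifluoromethyl group. C7 is joined to N3, which carries the positive formal charge, and N3 is joined to S5, which carries the negative one. In the other partner, C4 bears one hydrogen and a methylene group that ends in a trifluoromethyl group, while N8 bears a methyl group. Two bonds form, C7-C4 and S5-N8, and C4-N8 drops to a single bond. C7-N3 is drawn triple on the left and double on the right. The product is a ring of five atoms.

The step drawn here, read from left to right, is a 1,3-dipolar cycloaddition of a nitrile sulfide to an imine. This way round is computed here as a rival to the other one; whether partners of these two kinds take it in an experiment is not said here.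

How high is the barrier of this step? Which kind of energy do we quote for it, and where do we begin the count? We need a convention on the board. To begin, unless something else is named, an energy here is an electronic energy at ωB97M-V/def2-TZVP on geometries from B3LYP-D3(BJ)/def2-SVP in the gas phase, and a barrier is counted from the separated molecules. The calculation finds a 12.2 kcal/mol barrier in electronic energy above the separated molecules at ωB97M-V/def2-TZVP//B3LYP-D3(BJ)/def2-SVP in the gas phase.

Now we walk through the kinds of energy, keeping the same saddle point in view. Zero-point energy comes in next, and the step has a 12.9 kcal/mol barrier in electronic energy with zero-point energy above the separated molecules at ωB97M-V/def2-TZVP//B3LYP-D3(BJ)/def2-SVP in the gas phase. Going from electronic energy to electronic energy with zero-point energy at B3LYP-D3(BJ)/def2-SVP in the gas phase moves the barrier, counted from the separated molecules, by 0.7 kcal/mol, which counts as about the same. With enthalpy, we write down a 12.6 kcal/mol barrier in enthalpy above the separated molecules at ωB97M-V/def2-TZVP//B3LYP-D3(BJ)/def2-SVP in the gas phase. Going from electronic energy to enthalpy at B3LYP-D3(BJ)/def2-SVP in the gas phase moves the barrier, counted from the separated molecules, by 0.4 kcal/mol, which counts as about the same.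

The free energy of activation is the difference in Gibbs energy between the transition state and the starting point of the count, at a given temperature and standard state. The harmonic treatment brings us to a 26.0 kcal/mol barrier in free energy (harmonic, 1 atm) above the separated molecules at ωB97M-V/def2-TZVP//B3LYP-D3(BJ)/def2-SVP in the gas phase. Going from electronic energy to free energy (harmonic, 1 atm) at B3LYP-D3(BJ)/def2-SVP in the gas phase raises the barrier, counted from the separated molecules, by 13.8 kcal/mol. Then we turn to the low modes, and the board gets a 27.1 kcal/mol barrier in free energy (low modes after Grimme, 1 atm) above the separated molecules at ωB97M-V/def2-TZVP//B3LYP-D3(BJ)/def2-SVP in the gas phase. The standard state is our last entry among the kinds of energy. The harmonic treatment now stands at a 24.1 kcal/mol barrier in free energy (harmonic, 1 M) above the separated molecules at ωB97M-V/def2-TZVP//B3LYP-D3(BJ)/def2-SVP in the gas phase. With the low modes handled again, we note a 25.2 kcal/mol barrier in free energy (low modes after Grimme, 1 M) above the separated molecules at ωB97M-V/def2-TZVP//B3LYP-D3(BJ)/def2-SVP in the gas phase.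

So far every count on the board has begun at the separated molecules. The two partners also form a complex, and that minimum gives us a second zero. From there the step shows a 21.5 kcal/mol barrier in electronic energy above the complex of the two partners at ωB97M-V/def2-TZVP//B3LYP-D3(BJ)/def2-SVP in the gas phase. For free energy, the same zero gives a 22.1 kcal/mol barrier in free energy (harmonic, 1 M) above the complex of the two partners at ωB97M-V/def2-TZVP//B3LYP-D3(BJ)/def2-SVP in the gas phase. How far apart do the two zeros lie? Counted from the complex of the two partners the barrier in electronic energy at B3LYP-D3(BJ)/def2-SVP in the gas phase is 12.7 kcal/mol higher than counted from the separated molecules. Keep basis-set superposition in mind: with a double-zeta basis, partners that sit close use each other's basis functions, so the complex and the saddle point both come out a few kcal/mol too low relative to the separated molecules.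

Where does the step lead? The step has a -35.9 kcal/mol reaction energy in electronic energy between the minima at the two ends of the path at ωB97M-V/def2-TZVP//B3LYP-D3(BJ)/def2-SVP in the gas phase. The path shows a -21.7 kcal/mol reaction energy in electronic energy between the minima at the two ends of the path at B3LYP-D3(BJ)/def2-SVP in the gas phase.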